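`OC[C@H]1C[CH2:3][CH2:9][O:8]1`

Look at the ring of three atoms in which the bonds change: at the saddle point the reacting atoms C3, C9 and H9 form a ring of three atoms. Let me walk you through it from the structures.

The reactant is `OC[C@H]1C[CH2:3][CH2:9][O:8]1`, a saturated five-membered ring holding the oxygen O8, with a hydroxymethyl group on the ring carbon next to O8. On the other side of O8 stands C9, which carries H9, and C9 is bonded to the methylene carbon C3. What has to change? Compare with the product `OC[C@@H](C[CH3:3])[O+:8]=[CH-:9]`. The bond C3-C9 breaks, so the five-membered ring opens. The bond C9-H9 breaks as well, and C3-H9 forms, so the hydrogen moves from C9 to its neighbour C3. What is left of C3? It becomes the methyl end of an ethyl chain. And C9? It stays attached to O8 alone, keeps one hydrogen, and is drawn with a formal negative charge beside a formal positive charge on O8. The hydroxymethyl group takes no part in any of this.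

Now you need energies, and you need to know what they refer to. Here is the convention: energies are given in electronic energy at B3LYP-D3(BJ)/def2-SVP in the gas phase, unless something else is named, and a barrier is counted from the minimum at the reactant end of the path. The saddle point and the minima on both sides were optimised at B3LYP-D3(BJ)/def2-SVP, and every other level is a single point on those geometries.

So two questions stand open. How high is the barrier for this hydrogen shift with ring opening? And how much does the number move when you change the level?

Begin at the geometry's own level, where the calculation gives a barrier of 86.4 kcal/mol in electronic energy above the minimum at the reactant end of the path at B3LYP-D3(BJ)/def2-SVP in the gas phase. Take away the dispersion term and the calculation gives a barrier of 87.0 kcal/mol in electronic energy above the minimum at the reactant end of the path at B3LYP/def2-SVP//B3LYP-D3(BJ)/def2-SVP in the gas phase. Next in the row of functionals comes a barrier of 88.7 kcal/mol in electronic energy above the minimum at the reactant end of the path at M06-2X/def2-TZVP//B3LYP-D3(BJ)/def2-SVP in the gas phase. The remaining functional yields a barrier of 88.3 kcal/mol in electronic energy above the minimum at the reactant end of the path at ωB97M-V/def2-TZVP//B3LYP-D3(BJ)/def2-SVP in the gas phase.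

What about the energy between the two ends of the path? At the geometry's own level the calculation gives a reaction energy of 68.5 kcal/mol in electronic energy between the minima at the two ends of the path at B3LYP-D3(BJ)/def2-SVP in the gas phase. For the dispersion-free functional you find a reaction energy of 68.7 kcal/mol in electronic energy between the minima at the two ends of the path at B3LYP/def2-SVP//B3LYP-D3(BJ)/def2-SVP in the gas phase. Then comes a reaction energy of 68.6 kcal/mol in electronic energy between the minima at the two ends of the path at M06-2X/def2-TZVP//B3LYP-D3(BJ)/def2-SVP in the gas phase. The row closes with a reaction energy of 67.7 kcal/mol in electronic energy between the minima at the two ends of the path at ωB97M-V/def2-TZVP//B3LYP-D3(BJ)/def2-SVP in the gas phase.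

Now the shifts of the barrier, in the same order. As for dispersion, at B3LYP-D3(BJ)/def2-SVP, in electronic energy, the D3(BJ) dispersion term moves the barrier, counted from the minimum at the reactant end of the path, by 0.7 kcal/mol, which counts as about the same. According to the calculation, going from B3LYP-D3(BJ)/def2-SVP to M06-2X/def2-TZVP//B3LYP-D3(BJ)/def2-SVP, in electronic energy in the gas phase, raises the barrier, counted from the minimum at the reactant end of the path, by 2.4 kcal/mol. Likewise, going from B3LYP-D3(BJ)/def2-SVP to ωB97M-V/def2-TZVP//B3LYP-D3(BJ)/def2-SVP, in electronic energy in the gas phase, raises the barrier, counted from the minimum at the reactant end of the path, by 1.9 kcal/mol.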